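A: Take `C[C:1](C)([CH3:3])[CH2:8][CH:4]=O` going to `[CH2:8]=[C:1](C)C` and `[CH3:3][CH:4]=O`. The forecaster pictured a methyl group handed across a closed ring. What can be read from the drawing is this. C3 is a methyl carbon on the quaternary carbon C1. C8 is the methylene carbon, and C4 is the aldehyde carbon.

B: And the bonds?

A: C1-C3 breaks. C3-C4 forms. C8-C4 breaks. C1-C8 rises to a double bond. The oxygen keeps its double bond to C4 on both sides of the arrow.

B: What did the forecaster make of the cost?

A: The forecaster reasoned that a saturated carbon bridging two centres at once would be expensive. It reasoned that no hydrogen was there to ease the passage. It thought that the carbonyl group would lend no polar driving force, since it keeps its bonds.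

B: Did it see any help at all?

A: The forecaster thought the carbonyl carbon would welcome the incoming methyl group somewhat. Even so, it expected a barrier in the range of thermal alkyl shifts.

B: And where on the path would the saddle point lie?

A: The forecaster argued that the height of the barrier would outweigh the imbalance between the two ends, so that the transition state should be central.

B: What about distances?

A: The forming bond to the methyl group and the breaking bond at the methylene were expected to be stretched to a like extent. The forecaster thought the forming one would be slightly the longer, because the methyl group should still lean toward its old partner.

B: Then let us go to the geometry. How large is the ring of reacting atoms?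

A: Four atoms: C1, C3, C4 and C8. The optimised saddle point has C3-C4 at 1.92 Å at the transition state, and the product end has C3-C4 at 1.50 Å at the product end of the path.

B: Against the forecast?

A: The blind forecast of 2.10 Å for C3-C4 at the transition state was 0.18 Å too long.

B: Now the bond between methylene and aldehyde carbon.

A: It starts with C8-C4 at 1.51 Å at the reactant end of the path, and the saddle point shows C8-C4 at 1.60 Å at the transition state. For this distance, the forecast of 2.05 Å for C8-C4 was 0.45 Å too long.

B: And the bond that the methyl group leaves?

A: C1-C3 at the transition state, 2.35 Å, is longer than C8-C4, 1.60 Å. It is also longer than C3-C4, so the guess that the methyl group would still lean toward its old partner did not hold.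

B: How far has each bond come, in terms of bonding?

A: A word on definitions: bond orders are Wiberg bond orders in the IAO basis and charges are IAO charges, at B3LYP-D3(BJ)/def2-SVP. On that scale C1-C3 stands at 73% of its change in bond order at the transition state, and C3-C4 stands at 55% of its change in bond order.

B: And C8-C4?

A: C8-C4 stands at 19% of its change in bond order. As to sequence, along the path C3-C4 changes before C8-C4, and along the path C1-C3 changes before C8-C4.

B: Does the path pause anywhere?

A: The path runs in one stage.

B: What is the overall position of the saddle point?

A: On average the three forming and breaking bonds stand at 49% of their change in bond order at the transition state. On that question, the blind forecast that the transition state would be central holds: the transition state is central.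

B: That leaves the energies. What is the convention?

A: Barriers are counted from the minimum at the reactant end of the path; unless something else is named they are given in electronic energy, in the gas phase, at ωB97M-V/def2-TZVP//B3LYP-D3(BJ)/def2-SVP. Between the ends the calculation finds a 19.5 kcal/mol reaction energy in electronic energy between the minima at the two ends of the path at ωB97M-V/def2-TZVP//B3LYP-D3(BJ)/def2-SVP in the gas phase.

B: And the climb itself?

A: The methyl transfer comes with an 85.1 kcal/mol barrier in electronic energy above the minimum at the reactant end of the path at ωB97M-V/def2-TZVP//B3LYP-D3(BJ)/def2-SVP in the gas phase.

B: How does that compare?

A: The blind forecast of 78.0 kcal/mol for the barrier in electronic energy above the minimum at the reactant end of the path at ωB97M-V/def2-TZVP//B3LYP-D3(BJ)/def2-SVP in the gas phase was 7.1 kcal/mol too low.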